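`[BH3-:7][NH3+:1].C[C@H](c1ccc(Br)cc1)[CH:2]=[O:8]>>[BH2:7][NH2:1].C[C@H](c1ccc(Br)cc1)[CH2:2][OH:8]`

`[BH3-:7][NH3+:1].COC(=O)C[C@@H](C)[CH:2]=[O:8]>>[BH2:7][NH2:1].COC(=O)C[C@@H](C)[CH2:2][OH:8]`

The pair shown is made of two reactions of a single class: from left to right as drawn, a transfer of two hydrogens from an amine borane to a carbonyl group each time.

The 4-bromophenyl member and the (methoxycarbonyl)methyl member share one left-hand partner, the amine borane `[BH3-:7][NH3+:1]`, in which H1 stands on N1 and H7 on B7, and they share one right-hand partner, `[BH2:7][NH2:1]`, in which B7 is bonded to N1. The other left-hand partner is an aldehyde in each case, with C2 doubly bonded to O8: `C[C@@H]([CH:2]=[O:8])c1ccc(Br)cc1` in the 4-bromophenyl member and `COC(=O)C[C@@H](C)[CH:2]=[O:8]` in the (methoxycarbonyl)methyl member. The other right-hand partner is the corresponding alcohol, `C[C@@H]([CH2:2][OH:8])c1ccc(Br)cc1` and `COC(=O)C[C@@H](C)[CH2:2][OH:8]` respectively. The right-hand side has two bonds that the left-hand side lacks, H1-O8 and H7-C2, and two bonds are gone, H1-N1 and B7-H7. C2-O8 drops to a single bond. The changed group is 4-bromophenyl in the one member and (methoxycarbonyl)methyl in the other. On both sides of each reaction it is attached to the carbon next to C2, and that carbon changes no bond of its own. The group therefore stands further off, with one carbon between it and C2. In the 4-bromophenyl member, a ring carbon is the atom bonded to that carbon; in the (methoxycarbonyl)methyl member, it is a methylene carbon, which carries the ester group.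

Only the kind of energy changes; level and medium stay B3LYP-D3(BJ)/def2-SVP and the gas phase; reactants and products keep the structures optimised at B3LYP-D3(BJ)/def2-SVP, where their harmonic frequencies are computed as well; reaction energies are ranked with their signs, the more negative being the lower, and not ranked at 1.0 kcal/mol or less apart; right-hand side less left-hand side, taken between the separate, relaxed molecules of the two sides: that is either member's reaction energy; zero-point correction means adding, for each molecule, the energy that its harmonic vibrations keep at absolute zero. In electronic energy, -22.6 kcal/mol is computed as the reaction energy of the 4-bromophenyl member, -24.4 kcal/mol as that of the (methoxycarbonyl)methyl member; the difference comes to 1.8 kcal/mol, and the lower value belongs to the (methoxycarbonyl)methyl member. The 4-bromophenyl member's reaction energy in the zero-point-corrected energy amounts to -20.8 kcal/mol, the (methoxycarbonyl)methyl member's to -22.0 kcal/mol: the (methoxycarbonyl)methyl member is lower in reaction energy by 1.2 kcal/mol. Run the (methoxycarbonyl)methyl member's reaction forwards and the 4-bromophenyl member's backwards, on paper: the energy of that exchange is the (methoxycarbonyl)methyl member's reaction energy less the 4-bromophenyl member's. The 4-bromophenyl member's reaction energy shifts by +1.8 kcal/mol between electronic energy and the zero-point-corrected energy; the (methoxycarbonyl)methyl member's shifts by +2.4 kcal/mol; with its sign, the difference is -1.8 kcal/mol before and -1.2 kcal/mol after the change, 0.6 kcal/mol apart. Within the class (271 counted pairs from 249 reactions), a pair's difference changes by a median of 0.2 kcal/mol, against 1.5 kcal/mol for a reaction energy alone, both as sizes; in eight pairs out of ten the change is 0.4 kcal/mol or less; for the 198 pairs that can be ranked in electronic energy, the ranking in the zero-point-corrected energy is the same in 186, reversed in none and too close to call in 12; this pair is part of that count. Given a further pair from this class, the difference in the zero-point-corrected energy can be put equal to the one in electronic energy, a rule that is off by 0.4 kcal/mol or less eight times out of ten; the lower member stays the lower in 186 of 198 pairs that can be ranked; one reaction energy alone shifts by 1.5 kcal/mol in the median, at least double the 0.2 kcal/mol of a difference; whether the harmonic treatment is right in itself, these counts do not say. Carried over unchanged, this pair's difference would be off by 0.6 kcal/mol, outside the 0.4 kcal/mol allowed; in electronic energy as in the zero-point-corrected energy, the lower reaction energy belongs to the (methoxycarbonyl)methyl member.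

How often such an estimate holds was counted on some computed cases of the class; for further cases it may hold less often.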